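`C/[C:6](CC#N)=[S+:5]\[O-:8].C[C:7]#[C:9]Br>>C[C@@:6]1(CC#N)[S:5][O:8][C:7](C)=[C:9]1Br`

`C/[C:6](C1CC1)=[S+:5]\[O-:8].C[C:7]#[C:9]Br>>C[C@:6]1(C2CC2)[S:5][O:8][C:7](C)=[C:9]1Br`

The two reactions shown share their class: either one, taken from left to right as drawn, is a 1,3-dipolar cycloaddition of a sulfine (a thiocarbonyl oxide) to an alkyne.

One group is swapped between the two drawings: the cyanomethyl member carries a cyanomethyl group on C6, and the cyclopropyl member carries a cyclopropyl group there. On the left-hand side of each reaction stand two molecules. One is the sulfine, with C6 double-bonded to S5 and O8 attached to S5, a positive charge on S5 and a negative charge on O8; C6 also bears a methyl group. The other is the same in both members: bromopropyne, with a methyl group on C7, a bromine on C9 and a triple bond between C7 and C9. On the right-hand side stands one molecule, a five-membered ring of C6, S5, O8, C7 and C9, with no formal charges. It has two bonds that the left-hand side lacks: C6-C9 and O8-C7. C6-S5 drops to a single bond, and C9-C7 drops to a double bond. No bond is gone outright. The changed group sits directly on C6, an atom whose bonds change, on both sides: on the left on the carbon of the C6-S5 double bond, on the right on the ring carbon joined to S5 and C9.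

The structures of reactants and products were optimised once, at B3LYP-D3(BJ)/def2-SVP, and their harmonic frequencies come from that level too; a reaction energy is, for both members, the difference between the separate, relaxed molecules of the two sides, left-hand side subtracted from right-hand side; the level B3LYP-D3(BJ)/def2-SVP and the gas phase are common to the four reaction energies; lower means further towards the negative; at 1.0 kcal/mol or less apart, two reaction energies are too close to call; each free energy is that of ideal gases at 1 atm and 298.15 K; two molecules end as one in both reactions: translation and rotation are given up for vibration, a loss of entropy that the free energy counts and the electronic energy does not.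

For the reaction energy in electronic energy the calculation returns -67.2 kcal/mol for the cyanomethyl member and -65.7 kcal/mol for the cyclopropyl member, so that the cyanomethyl member lies 1.5 kcal/mol lower.

Taken in free energy, the reaction energy is -50.7 kcal/mol in the cyanomethyl member's case and -48.8 kcal/mol in the cyclopropyl member's; the two differ by 1.9 kcal/mol, with the cyanomethyl member the lower.

The cyclopropyl member's reaction energy less the cyanomethyl member's equals the energy of an exchange on paper, in which the cyclopropyl member's reaction runs forwards and the cyanomethyl member's backwards.

The shifts from electronic energy to free energy are +16.5 kcal/mol (the cyanomethyl member) and +16.9 kcal/mol (the cyclopropyl member); the difference between the two changes by 0.4 kcal/mol, from +1.5 kcal/mol to +1.9 kcal/mol.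

From 461 reactions of this class 566 pairs were formed and counted: by size, reaction energies shift by 17.2 kcal/mol in the median and differences change by 0.6 kcal/mol; eight in ten differences change by no more than 1.0 kcal/mol; a lower member is named in electronic energy in 435 pairs; in free energy that member stays lower in 403, gives way in none, and the call is too close in 32; that count includes this pair.

If the pair is a new one of this class, the difference in electronic energy serves as the estimate in free energy, to within 1.0 kcal/mol eight times out of ten; of the 435 ranked pairs the ranking survives in 403; single reaction energies are shifted at least twice as much, 17.2 kcal/mol against 0.6 kcal/mol in the median; the counts compare one setting with the other and give no verdict on the harmonic treatment.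

This pair's own difference changes by 0.4 kcal/mol between the two settings, within the rule's 1.0 kcal/mol; the cyanomethyl member stays the lower member, in electronic energy and in free energy.

How often such an estimate holds was counted on some computed cases of the class; for further cases it may hold less often.

The def2-SVP basis is too small for the bonds of oxidised sulfur. B3LYP-D3(BJ)/def2-SVP puts the electronic reaction energies too low: on the same geometries ωB97M-V/def2-TZVP gives -57.3 kcal/mol for the cyanomethyl member and -55.9 kcal/mol for the cyclopropyl member.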